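Notes for later. Start at the reactant end of the path, where every bond stands as drawn, and keep the whole step in view: `CC(=O)c1ccc([C@H:9]2[CH2:6][CH:4]=[N:7]2)cc1>>CC(=O)c1ccc(/[CH:9]=[N:7]/[CH:4]=[CH2:6])cc1`. As drawn, from left to right, this step is a four-electron ring opening of a 1-azetine.

The reactant, `CC(=O)c1ccc([C@H:9]2[CH2:6][CH:4]=[N:7]2)cc1`, holds one four-membered ring with a single nitrogen in it. Walk round that ring one atom at a time. C9 is the saturated ring carbon bonded to nitrogen, and it is a stereocentre as drawn. It carries one hydrogen and the benzene ring, and it is bonded to N7 and C6. C6 is a methylene carbon with two hydrogens, bonded to C9 and C4. C4 carries one hydrogen and is joined to N7 by the double bond of the ring. N7 has no hydrogen and links C4 to C9. So the benzene ring sits directly on C9, while C6, C4 and N7 bear no group beyond their hydrogens. An acetyl group stands para to C9 on the benzene ring and is irrelevant to the count of changes: none of its bonds changes as drawn, and neither does any bond of the benzene ring.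

Now the changes. C6-C9 breaks. This is the one bond lost, and no new bond forms as drawn. C6-C4 rises to a double bond. N7-C9 rises to a double bond. C4-N7 drops to a single bond. Every bond of the four-membered ring changes in this step, and the ring is gone from the product.

Read the product, `[CH2:6]=[CH:4]/[N:7]=[CH:9]/c1ccc(C(C)=O)cc1`, along its open chain. C6 is a methylene end, doubly bonded to C4. C4 keeps its hydrogen and is singly bonded to N7. N7 is doubly bonded to C9. C9 keeps its hydrogen and the benzene ring with the acetyl group, and as drawn it is a stereocentre no longer. No hydrogen moves anywhere in the step.

A bond's progress is the share made of its change in Wiberg bond order from end to end of the path; the energies, electronic, in the gas phase, at B3LYP-D3(BJ)/def2-SVP, count from the minimum at the reactant end of the path. The barrier comes to 26.2 kcal/mol, the reaction energy to -12.9 kcal/mol. The saddle point in numbers: C6-C9 2.10 Å (bond order 0.57). At the saddle point the breaking bond has come 44% of its way; its class, 284 steps computed alike, has a median of 46%, with eight of ten from 44% to 50%: this step lies at the lower edge of that span, within a point of its end. Halved at the median of their reaction energies, -6.2 kcal/mol, these steps show a median of 45% at the saddle points of the more downhill half and of 47% in the other half: in this class the bonds have come less far at the saddle points of the more downhill steps; this step is of the more downhill half. Three classes, computed alike and ordered by their median reaction energies, each with that median and, behind it, the median of how far the bonds have come at its saddle points: 67 steps of the kind a diimide reduction of an alkyne: -89.5 kcal/mol, 15%; 415 steps of the kind a 1,3-dipolar cycloaddition of a nitrone to an alkene: -20.9 kcal/mol, 39%; this step's own class, 284 steps: -6.2 kcal/mol, 46%. A next step of this step's class has 4 points to allow for around the class's median: eight of ten or more of its steps keep within that; less far the more downhill that next step is.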